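Question: in `C[C:1](C[NH:9][OH:6])=[O:5]>>C[CH:1](C[N:9]=[O:6])[OH:5]`, is it the carbon atom of the ketone group whose charge becomes more negative than any other's on the way to the transition state?

Answer: As drawn, the reactant is a methyl ketone whose methylene group bears a hydroxylamine unit, and the product is a secondary alcohol with a nitroso group on the same methylene. C1-H9 and O5-H6 form, N9-H9 and O6-H6 break, and the reacting atoms make a ring of six atoms at the transition state.

Reactant end of the path, transition state, product end: in that order, the named atoms' IAO charges, at B3LYP-D3(BJ)/def2-SVP, in e: H9 0.23, 0.14, 0.11; N9 -0.21, 0.04, 0.09; O6 -0.46, -0.39, -0.24; H6 0.33, 0.34, 0.34; O5 -0.41, -0.47, -0.55; C1 0.37, 0.21, 0.11. C1 is the carbonyl carbon, placed between the methyl group and the methylene group, and on the way to the transition state C1 has become more negative by 0.16 e: the largest such shift among the named atoms. N9 is the hydroxylamine nitrogen, bonded to the methylene carbon, to H9 and to O6, and the largest shift toward positive charge among the named atoms on the way to the transition state is N9's: 0.25 e.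

Once more in the order reactant end of the path, transition state, product end, the bonds that change have these Wiberg orders (IAO basis, at B3LYP-D3(BJ)/def2-SVP): C1-H9 0.00, 0.36, 0.92; O5-H6 0.04, 0.75, 0.83; N9-H9 0.91, 0.50, 0.00; O6-H6 0.83, 0.11, 0.04; N9-O6 0.99, 1.50, 1.91; C1-O5 1.84, 1.12, 0.98. H6 is the hydroxyl hydrogen on O6 and H9 is the hydrogen on nitrogen; the calculation finds that at the transition state O6-H6, which breaks, has gone through 91% of its change in bond order, the most among the bonds that form or break, and C1-H9, which forms, through 39%, the least. The synchronicity at the transition state is 0.76: it is counted only over the bonds that form or break (C1-H9, O5-H6, N9-H9 and O6-H6), not over those that only change their order, and 1 would mean that all of them have gone through the same share of their change in bond order. Reactant end of the path, transition state, product end: in that order, the sum of the Wiberg orders of the changing bonds that end at one atom: C1 (C1-H9 and C1-O5): 1.84, 1.48, 1.90, the transition state's the lowest of the three; N9 (N9-H9 and N9-O6): 1.90, 2.00, 1.91, the transition state's neither the lowest nor the highest of the three by as much as 0.10. For this double hydrogen transfer from the hydroxylamine unit to the carbonyl group the computed path has a 58.1 kcal/mol barrier in electronic energy above the minimum at the reactant end of the path at ωB97M-V/def2-TZVP//B3LYP-D3(BJ)/def2-SVP in the gas phase.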